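The forecaster could see the structures, the bonds that change, the level of theory and the medium; the energies, lengths and bond orders of the calculation lay out of its sight. Everything it could say about the transition state had to start from the drawing. The drawn step is `C[C@H:7]1[O:1][C:6](=O)[CH2:3][CH:9]=[C:8]1C(=O)C(F)(F)F>>C/[CH:7]=[C:8](/C(=O)C(F)(F)F)[CH:9]=[CH2:3].O=[C:6]=[O:1]`.

The reactant carries a six-membered ring with one oxygen atom in it. Around that ring, O1 is joined to the carbonyl carbon C6 and to C7, which bears a methyl group. C6 is joined to the methylene carbon C3, C3 to C9, and C9 is double-bonded to C8, which bears the trifluoroacetyl group and is joined to C7. C3-C6 and C7-O1 break. C3-C9, C8-C7 and O1-C6 rise to double bonds, and C9-C8 drops to a single bond.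

The step drawn here, read from left to right, is a retro-hetero-Diels-Alder loss of carbon dioxide from a 3,6-dihydro-2-pyranone to a diene.

The forecaster reasoned that C7-O1 should be the weaker of the two breaking bonds. The forecaster argued that the methyl group on C7 would help that bond to go, and that the departing oxygen would belong to a fragment able to take up electron density. It expected C7-O1 to be the more stretched bond at the transition state, with C3-C6 stretched to a lesser degree. The forecaster judged that both bonds would still be only partially broken there, and it concluded that the transition state should be central. On the height of the barrier, the forecaster thought that loss of carbon dioxide from such a ring should demand strong heating. It reasoned that the trifluoroacetyl group should pull electron density out of the ring double bond, and that this should lower the barrier against an unsubstituted ring.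

The geometry comes next, starting with the carbon-carbon bond. The optimised structures have C3-C6 at 1.53 Å at the reactant end of the path and C3-C6 at 1.90 Å at the transition state. The forecast of 2.10 Å for C3-C6 is 0.20 Å longer than the calculated value.

The carbon-oxygen bond is the second of the pair. Here the calculation places C7-O1 at 1.44 Å at the reactant end of the path and C7-O1 at 2.10 Å at the transition state. The forecast of 2.20 Å for C7-O1 is 0.10 Å longer than the calculated value and counts as a hit.

Lengths alone leave open how far each bond has changed. Charges are IAO charges and bond orders are Wiberg bond orders in the IAO basis, at B3LYP-D3(BJ)/def2-SVP. Three bonds end as double bonds. Their values in the calculation are a C3-C9 bond order of 1.40 at the transition state, a C8-C7 bond order of 1.34 and an O1-C6 bond order of 1.55. The ring bond between them, C9-C8, shows a C9-C8 bond order of 1.33.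

For the two breaking bonds, the computed values are a C3-C6 bond order of 0.49 and a C7-O1 bond order of 0.29. C3-C6 has made 49% of its change in bond order, and C7-O1 has made 68% of its change in bond order. On average the two breaking bonds stand at 58% of their change in bond order. The blind forecast that the transition state would be central holds: this is a central transition state.

Turning to the profile, the path runs in one stage. The level is ωB97M-V/def2-TZVP//B3LYP-D3(BJ)/def2-SVP in the gas phase and the energies are given in electronic energy, unless something else is named; a barrier is counted from the minimum at the reactant end of the path. The balance between the two ends comes out as a reaction energy of -0.3 kcal/mol in electronic energy between the minima at the two ends of the path at ωB97M-V/def2-TZVP//B3LYP-D3(BJ)/def2-SVP in the gas phase. For the climb, the calculation gives a barrier of 46.7 kcal/mol in electronic energy above the minimum at the reactant end of the path at ωB97M-V/def2-TZVP//B3LYP-D3(BJ)/def2-SVP in the gas phase. The blind forecast of 33.0 kcal/mol for the barrier in electronic energy above the minimum at the reactant end of the path at ωB97M-V/def2-TZVP//B3LYP-D3(BJ)/def2-SVP in the gas phase lies 13.7 kcal/mol under the calculated value.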